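A: The forecaster's first thought on seeing `[H]/N=C(\C[C:6](=C)[NH2:9])[CH:1]=[O:8]` and `[H]/N=C1\C[C:6](=C)[O:8][CH:1]1[NH2:9]` was that the amino group should swap places with the carbonyl oxygen in a single motion. N9 leaves C6 and goes to C1, and O8 takes the vacant place on C6.

B: Read off the drawing, then: N9-C1 forms, C6-O8 forms, C6-N9 breaks. The reacting atoms C1, O8, C6 and N9 make a ring of four atoms at the saddle point. What did that ring mean for the barrier?

A: The forecaster reasoned that a four-centre array would give poor orbital overlap, so the climb should be demanding. It thought the substituents would help somewhat. The imine next to the aldehyde was expected to make C1 a good acceptor for nitrogen, and the short tether was expected to keep the cost of ring closure small.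

B: And the geometry at C6?

A: The forecaster argued that the departing carbon-nitrogen bond and the arriving carbon-oxygen bond would be of similar strength. It expected both to be stretched to the same length, and it expected a central transition state.

B: Then let us go through the calculation, geometry to begin with. What does C6 look like at the saddle point?

A: The optimised saddle point has a C6-O8 distance of 1.91 Å at the transition state, against a C6-O8 distance of 1.37 Å at the product end of the path. On that contact, the blind forecast of 1.95 Å for C6-O8 at the transition state is 0.04 Å longer than the calculated value and counts as a hit.

B: The bond to nitrogen at the same carbon?

A: It starts from a C6-N9 distance of 1.40 Å at the reactant end of the path and the saddle point shows a C6-N9 distance of 1.84 Å at the transition state. The forecast of 1.95 Å for C6-N9 is 0.11 Å longer than the calculated value and counts as a hit.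

B: That leaves N9-C1. Where does it stand?

A: The structure has an N9-C1 distance of 1.50 Å, to be set beside an N9-C1 distance of 1.44 Å at the product end of the path.

B: Lengths are one gauge. I would like bond orders too; say what kind.

A: A word on definitions: the charges are IAO charges and the bond orders are of Wiberg's kind, in the IAO basis, at B3LYP-D3(BJ)/def2-SVP. With those, N9-C1 has covered 87% of the way to its product bond order at the transition state. At C6, C6-O8 has covered 43% of the way to its product bond order, and C6-N9 has covered 51% of the way to its product bond order.

B: And the sequence for N9-C1 against the other two?

A: Along the path N9-C1 changes before C6-O8, and along the path N9-C1 changes before C6-N9. Still, along the path the bonds change in one stage.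

B: Which bonds carry the motion over the top?

A: The saddle point has a single imaginary frequency of 618i cm-1. In it, C6-N9 makes up 57% of the stretching of the three forming and breaking bonds in the imaginary mode, and N9-C1 makes up 3% of the stretching of the three forming and breaking bonds in the imaginary mode.

B: Do the charges move?

A: On oxygen the analysis gives O8 with a charge of -0.37 e at the reactant end of the path and O8 with a charge of -0.56 e at the transition state. On nitrogen it gives N9 with a charge of -0.49 e at the reactant end of the path and N9 with a charge of -0.36 e at the transition state.

B: The average over the three bonds, then, and the place of the saddle point on the path.

A: The three forming and breaking bonds have made 60% of their change in bond order on average. As for its position, the blind forecast that the transition state would be central does not hold: this is a late transition state.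

B: Now the energies. State the convention.

A: For everything that comes now, the level is ωB97M-V/def2-TZVP//B3LYP-D3(BJ)/def2-SVP in the gas phase and the energies are given in electronic energy, unless something else is named; a barrier is counted from the minimum at the reactant end of the path. The two ends of the path are separated by a reaction energy of -1.9 kcal/mol in electronic energy between the minima at the two ends of the path at ωB97M-V/def2-TZVP//B3LYP-D3(BJ)/def2-SVP in the gas phase.

B: And the height of the climb?

A: Two functionals as a check: one yields a barrier in electronic energy above the minimum at the reactant end of the path at B3LYP-D3(BJ)/def2-SVP in the gas phase that comes to 68.4 kcal/mol. Another yields a barrier in electronic energy above the minimum at the reactant end of the path at M06-2X/def2-TZVP//B3LYP-D3(BJ)/def2-SVP in the gas phase that comes to 67.3 kcal/mol. The reference calculation arrives at a barrier in electronic energy above the minimum at the reactant end of the path at ωB97M-V/def2-TZVP//B3LYP-D3(BJ)/def2-SVP in the gas phase that comes to 64.9 kcal/mol.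

B: Against the figure from the structures alone?

A: The blind forecast of 45.0 kcal/mol for the barrier in electronic energy above the minimum at the reactant end of the path at ωB97M-V/def2-TZVP//B3LYP-D3(BJ)/def2-SVP in the gas phase lies 19.9 kcal/mol under the calculated value.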